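Start with the four-membered ring of `C[N:5]1[C:3](=O)[CH2:7][C@:2]1(C)c1ccco1`, whose ring atoms are N5, C3, C7 and C2. N5 carries a methyl group. C3 is the carbonyl carbon, and C7 is a methylene. C2 carries a methyl group and a furyl group.

The whole step as drawn is `C[N:5]1[C:3](=O)[CH2:7][C@:2]1(C)c1ccco1>>C[N:5]=[C:3]=O.C[C:2](c1ccco1)=[CH2:7]`. The step drawn here, read from left to right, is a [2+2] cycloreversion of a beta-lactam to an alkene and an isocyanate.

Which bonds have to change? Comparing the two sides, C7-C3 breaks and C2-N5 breaks, in the same step. C7-C2 rises to a double bond in the alkene, and N5-C3 rises to a double bond in the isocyanate.

Bond orders are Wiberg bond orders in the IAO basis and charges are IAO charges, at B3LYP-D3(BJ)/def2-SVP. How do the two ring bonds stand at the saddle point, and is either of them ahead? The optimised ring has C7-C3 measuring 1.54 Å at the reactant end of the path and C2-N5 measuring 1.47 Å. The saddle point has 1.59 Å for C7-C3 and 2.57 Å for C2-N5 at the transition state.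

How far has each bond come? The calculation finds C7-C3 with a bond order of 0.81 and C2-N5 with a bond order of 0.16. C7-C3 has made 13% of its change in bond order, while C2-N5 has made 83% of its change in bond order. At the transition state, C2-N5 is further along than C7-C3. For the two bonds that end up double, the same structure has C7-C2 with a bond order of 1.09 at the transition state and N5-C3 with a bond order of 1.42.

Which bond carries the motion across the saddle point? That motion is a mode with a single imaginary frequency of 71i cm-1. C2-N5 makes up 96% of the stretching of the two breaking bonds in the imaginary mode, and C7-C3 makes up 4% of the stretching of the two breaking bonds in the imaginary mode.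

What happens to the charge on the two ends of the opening bond? The nitrogen end has N5 with a charge of -0.20 e at the reactant end of the path and N5 with a charge of -0.42 e at the transition state. The carbon end has C2 with a charge of 0.14 e at the reactant end of the path and C2 with a charge of 0.16 e at the transition state.

Where between reactant and products does this point lie? The transition state is central, and the two breaking bonds have made 48% of their change in bond order on average at the transition state. The two breaking bonds also give a synchronicity of 0.27 at the transition state.

How high is the climb? What follows is electronic energy at ωB97M-V/def2-TZVP on geometries from B3LYP-D3(BJ)/def2-SVP in the gas phase, with each barrier counted from the reactant at its lowest located minimum, wherever nothing else is named. The calculation gives a 47.2 kcal/mol barrier at ωB97M-V/def2-TZVP//B3LYP-D3(BJ)/def2-SVP in the gas phase, in electronic energy, above the reactant at its lowest located minimum.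

Where does the step end? The two products, each relaxed on its own, close the path with a reaction energy of 17.3 kcal/mol at ωB97M-V/def2-TZVP//B3LYP-D3(BJ)/def2-SVP in the gas phase, in electronic energy, between the separate, relaxed molecules of the two sides.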